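What stands on the reacting atoms has to be known before anything else. The alkene `C/[CH:8]=[CH:1]/C` carries one methyl group on C8 and one on C1, on opposite sides of the double bond. The peracid `C[C:4](=[O:7])[O:5][OH:2]` ends in the chain O5, O2, H2, and its carbonyl carbon C4 bears a methyl group and the oxygen O7. In the products, O2 sits in the three-membered ring of `C[C@H:8]1[O:2][C@@H:1]1C`, and the former H2 sits on O7 of `CC(=O)O`.

Which bonds must change, then? C8-O2 forms and C1-O2 forms. O2-O5 breaks, O2-H2 breaks, and H2-O7 forms. C8-C1 and C4-O7 drop to single bonds, and C4-O5 rises to a double bond.

How high is the climb likely to be? The forecaster reasoned that the two methyl groups enrich the double bond in electrons, so that the transfer of oxygen should be easier than to a terminal alkene. It thought that the trans arrangement would keep the methyl groups out of the way of the incoming peroxide. The forecaster judged the acetyl group an ordinary activator that would make O2 electrophilic and the oxygen-oxygen bond weak. From this a barrier of middling height was expected.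

And the energy of the whole step? The forecaster argued that a weak oxygen-oxygen bond and a pi bond would be traded for two strong carbon-oxygen bonds. It reasoned that the small ring would take back only a part of that gain, and that the carboxylic acid should be the more stable partner of the peracid. A strong release of energy was expected.

A number means nothing until its convention is fixed: what follows is electronic energy at ωB97M-V/def2-TZVP on geometries from B3LYP-D3(BJ)/def2-SVP in the gas phase wherever nothing else is named, with each barrier counted from the separated molecules. With that settled, the saddle point has a barrier in electronic energy above the separated molecules at ωB97M-V/def2-TZVP//B3LYP-D3(BJ)/def2-SVP in the gas phase that comes to 21.4 kcal/mol. The blind forecast of 17.0 kcal/mol for the barrier in electronic energy above the separated molecules at ωB97M-V/def2-TZVP//B3LYP-D3(BJ)/def2-SVP in the gas phase was 4.4 kcal/mol too low. Between the two sides the calculation finds a -52.1 kcal/mol reaction energy in electronic energy between the separate, relaxed molecules of the two sides at ωB97M-V/def2-TZVP//B3LYP-D3(BJ)/def2-SVP in the gas phase. On that quantity, the blind forecast of -52.0 kcal/mol for the reaction energy in electronic energy between the separate, relaxed molecules of the two sides at ωB97M-V/def2-TZVP//B3LYP-D3(BJ)/def2-SVP in the gas phase was 0.1 kcal/mol too high, which counts as a hit.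

Is the barrier one number? What has to be known is what other levels give on the same structures: keeping the structures of the saddle point and of the minima on both sides as B3LYP-D3(BJ)/def2-SVP gave them, the barrier in electronic energy above the separated molecules in the gas phase is 10.5 kcal/mol at B3LYP-D3(BJ)/def2-SVP, 23.1 kcal/mol at M06-2X/6-311+G(d,p), 14.2 kcal/mol at PBE0-D3(BJ)/def2-SVP, 18.4 kcal/mol at ωB97X-D/6-311+G(d,p) and 21.4 kcal/mol at ωB97M-V/def2-TZVP. Against the geometry's own level, going from B3LYP-D3(BJ)/def2-SVP to PBE0-D3(BJ)/def2-SVP//B3LYP-D3(BJ)/def2-SVP, in electronic energy in the gas phase, raises the barrier, counted from the separated molecules, by 3.7 kcal/mol. Next, going from B3LYP-D3(BJ)/def2-SVP to ωB97X-D/6-311+G(d,p)//B3LYP-D3(BJ)/def2-SVP, in electronic energy in the gas phase, raises the barrier, counted from the separated molecules, by 7.8 kcal/mol. Finally among the levels, going from B3LYP-D3(BJ)/def2-SVP to M06-2X/6-311+G(d,p)//B3LYP-D3(BJ)/def2-SVP, in electronic energy in the gas phase, raises the barrier, counted from the separated molecules, by 12.6 kcal/mol.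

What does a surrounding medium do? For toluene, going from the gas phase to a conductor-like polarizable continuum model of toluene at B3LYP-D3(BJ)/def2-SVP, in electronic energy, lowers the barrier, counted from the separated molecules, by 1.2 kcal/mol, while going from the gas phase to the SMD (solvation model based on density) continuum model of toluene at B3LYP-D3(BJ)/def2-SVP, in electronic energy, moves the barrier, counted from the separated molecules, by 0.1 kcal/mol, which counts as about the same. For acetonitrile, going from the gas phase to a conductor-like polarizable continuum model of acetonitrile at B3LYP-D3(BJ)/def2-SVP, in electronic energy, lowers the barrier, counted from the separated molecules, by 2.4 kcal/mol, and going from the gas phase to the SMD (solvation model based on density) continuum model of acetonitrile at B3LYP-D3(BJ)/def2-SVP, in electronic energy, lowers the barrier, counted from the separated molecules, by 1.1 kcal/mol.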